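`Clc1cccc(Cl)c1Nc1nn(C[CH2:7][N:8]2[CH2:1][CH2:2][N:3]([OH:4])[CH2:5][CH2:6]2)c2nc(Nc3ccccc3)ncc12`

Start with what sits on the ring: N3 carries a hydroxyl group through O4, and N8 carries C7, the end of a chain that runs on to a pyrazole fused with a pyrimidine. That fused core bears a phenylamino group and an amino link to a phenyl ring with chlorine on each flank. Here is the molecule: `Clc1cccc(Cl)c1Nc1nn(C[CH2:7][N:8]2[CH2:1][CH2:2][N:3]([OH:4])[CH2:5][CH2:6]2)c2nc(Nc3ccccc3)ncc12`

What moves here? The step is a piperazine ring moving out of its chair. The atoms C5-C6-N8-C1-C2-N3 make up that ring: N3 and N8 face each other across it, joined on one side through C1 and C2 and on the other through C5 and C6. The source of the energies and structures is OrbMol v2 (a neural network potential). Which chair does the path leave, and where do its substituents point? The chair is the one in which C7 on N8 is axial and O4 on N3 is equatorial. The path starts from this chair, which need not be the lower one. And what lies at the far end of the step? From the chair the ring goes over to a boat-like form. The opposite chair lies beyond this step and was not computed.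

How much pucker does the ring keep along the way? At the saddle point the total pucker of the ring comes to 0.55 Å; it is 0.57 Å in the chair and 0.69 Å in the boat-like form. Does N3, with its oxygen, change shape as the ring folds? In the chair the sum of the three bond angles at N3 is about 325°, at the transition state 335°, in the boat-like form about 325°. The potential approximates ωB97M-V with def2-TZVPD.

Now, what does the step cost you? Counting starts at the starting form, with gas-phase electronic energy, if nothing else is said. The path crosses a saddle point 11.4 kcal/mol above the start in electronic energy. One starting conformer underlies the barrier. Add the thermal terms and you reach 11.9 kcal/mol as the free energy of activation at 298 K (low modes treated after Grimme). And the far end of the path? The second minimum sits 7.0 kcal/mol above the first in electronic energy. In free energy at 298 K the end lies at 7.0 kcal/mol against the start. The boat-like form then faces a return barrier of 4.4 kcal/mol in electronic energy.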